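The opening thought on seeing `C[C:9](=[CH2:8])[O:7][CH2:2][C:3]#[C:6]c1ccccc1>>C[C:9]([CH2:8][C:6](c1ccccc1)=[C:3]=[CH2:2])=[O:7]` goes to the two ends of the chain C8, C9, O7, C2, C3, C6. As drawn, from left to right, this step is a propargyl Claisen-type [3,3]-sigmatropic rearrangement to an allene. In the reactant, C8 is a terminal methylene carbon double-bonded to C9, and C9 bears a methyl group and is bonded to O7. O7 is bonded to the methylene carbon C2, C2 to C3, and C3 is joined by a triple bond to C6, which bears the phenyl ring. In the drawn product, C8-C6 forms and O7-C2 breaks. C9-O7 is now a double bond, C8-C9 a single bond, and C3 is the central carbon of the allene.

The forecaster pictured these six atoms in one cyclic array, with bond making and bond breaking running together. The forecaster expected the methyl group on C9 to help modestly by making C8 slightly richer in electrons. The phenyl group on C6 should lower the barrier by conjugating with the forming allene. The forecaster reasoned that the alkyne would be a stiffer partner than an alkene, and that the allene would offer less of a pull in the product. The forecaster concluded that a figure for the barrier should come from weighing these influences. For the geometry, the forecaster reasoned that O7-C2 would be the weaker bond and should be well stretched at the transition state. The new bond C8-C6 was expected to be still long, since the attacking carbon would meet a carbon only beginning to lose its triple-bond character. The forecaster reasoned that bond breaking would be partly advanced and that bond forming would still be loose. The transition state should therefore stand roughly midway, and so be central.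

The calculation takes these questions one at a time. The setting, unless another is named: electronic energy, ωB97M-V/def2-TZVP//B3LYP-D3(BJ)/def2-SVP, the gas phase, with a barrier measured from the reactant at its lowest located minimum. The step costs a 33.3 kcal/mol barrier above the reactant at its lowest located minimum, in electronic energy at ωB97M-V/def2-TZVP//B3LYP-D3(BJ)/def2-SVP in the gas phase. The blind forecast of 28.0 kcal/mol for the barrier in electronic energy above the reactant at its lowest located minimum at ωB97M-V/def2-TZVP//B3LYP-D3(BJ)/def2-SVP in the gas phase lies 5.3 kcal/mol under the calculated value. Across the whole step, the calculation has a -23.3 kcal/mol reaction energy between the reactant and the product, each at its lowest located minimum, in electronic energy at ωB97M-V/def2-TZVP//B3LYP-D3(BJ)/def2-SVP in the gas phase.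

The saddle point between these two ends has a single imaginary frequency of 503i cm-1. The bond that breaks starts with an O7-C2 distance of 1.42 Å at the reactant end of the path. The optimised saddle point has an O7-C2 distance of 1.85 Å at the transition state. The forecast of 1.95 Å for O7-C2 is 0.10 Å longer than the calculated value and counts as a hit. For the forming bond, the product carries a C8-C6 distance of 1.52 Å at the product end of the path. The saddle point has a C8-C6 distance of 2.24 Å at the transition state. The forecast of 2.25 Å for C8-C6 is 0.01 Å longer than the calculated value and counts as a hit. The motion across the saddle point divides between the two bonds: C8-C6 makes up 43% of the stretching of the two forming and breaking bonds in the imaginary mode, and O7-C2 makes up 57% of the stretching of the two forming and breaking bonds in the imaginary mode.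

Lengths alone leave open how the electrons are shared out along the ring. The charges are IAO charges and the bond orders are of Wiberg's kind, in the IAO basis, at B3LYP-D3(BJ)/def2-SVP. The two bonds that change as drawn appear with C8-C6 with a bond order of 0.32 at the transition state and O7-C2 with a bond order of 0.48. The oxygen side of the ring has C9-O7 with a bond order of 1.34, and next to the breaking bond stands C2-C3 with a bond order of 1.40. The carbon side has C8-C9 with a bond order of 1.48 and C3-C6 with a bond order of 2.33. The atoms at the breaking bond can be followed through their charges. O7 goes from a charge of -0.34 e on O7 at the reactant end of the path to a charge of -0.41 e on O7 at the transition state. C2 goes from a charge of -0.05 e on C2 at the reactant end of the path to a charge of -0.13 e on C2 at the transition state.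

How far the bonds have come is the last question. C8-C6 stands at 32% of its change in bond order, and O7-C2 stands at 49% of its change in bond order. On average the two forming and breaking bonds stand at 41% of their change in bond order. On the position of the saddle point along the path, the blind forecast that the transition state would be central holds: this is a central transition state.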